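What sits on the reacting atoms? Start from the drawing: `C=C/[CH:3]=[N+:2](/C)[O-:1].O=[N+]([O-])[C:7]1=[CH:5]CCC1>>C=C[C@@H:3]1[N:2](C)[O:1][C@@:7]2([N+](=O)[O-])CCC[C@@H:5]12`. C3 carries a vinyl group and a hydrogen, and it is doubly bonded to N2, which carries a methyl group and the formal positive charge. O1 on that nitrogen carries the formal negative charge. On the other molecule, C7 carries the nitro group and C5 carries a hydrogen; the double bond C5-C7 lies in a five-membered ring. What must change? C3-C5 forms and O1-C7 forms, while C3-N2 and C5-C7 each drop to a single bond.

The step drawn here, read from left to right, is a 1,3-dipolar cycloaddition of a nitrone to an alkene. The ring that holds the reacting double bond sits under the dipole's middle atom, and the group on that ring's reacting carbon points away from that atom.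

How would the barrier look from the structures alone? The forecaster reasoned that the nitro group would make the alkene strongly electron poor. A good orbital match should then bring the barrier down. The quaternary carbon at C7 should keep it from being very low. The reaction should run clearly downhill, since two strong sigma bonds would replace two pi bonds. The lost conjugation of the nitro group and the nitrone should offset part of that gain.

Which barrier, though? One saddle point can carry several correct values. For what comes next, unless something else is named, an energy here is an electronic energy at ωB97M-V/def2-TZVP on geometries from B3LYP-D3(BJ)/def2-SVP in the gas phase and a barrier is counted from the separated molecules. How high does the saddle point stand on that footing? The calculation finds a barrier that comes to 15.5 kcal/mol above the separated molecules, in electronic energy at ωB97M-V/def2-TZVP//B3LYP-D3(BJ)/def2-SVP in the gas phase. The blind forecast of 15.0 kcal/mol for the barrier in electronic energy above the separated molecules at ωB97M-V/def2-TZVP//B3LYP-D3(BJ)/def2-SVP in the gas phase turned out 0.5 kcal/mol too low, which counts as a hit.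

Is the bare electronic energy all that has to be known? Zero-point energy comes next, and with it the climb becomes a barrier that comes to 16.6 kcal/mol above the separated molecules, in electronic energy with zero-point energy at ωB97M-V/def2-TZVP//B3LYP-D3(BJ)/def2-SVP in the gas phase. Enthalpy brings a barrier that comes to 16.1 kcal/mol above the separated molecules, in enthalpy at ωB97M-V/def2-TZVP//B3LYP-D3(BJ)/def2-SVP in the gas phase. The free energy of activation is the difference in free energy between the saddle point and the separated molecules, the quantity on which a rate depends. Harmonic free energy yields a barrier that comes to 30.1 kcal/mol above the separated molecules, in free energy (harmonic, 1 atm) at ωB97M-V/def2-TZVP//B3LYP-D3(BJ)/def2-SVP in the gas phase. Grimme's treatment of the low modes yields a barrier that comes to 30.6 kcal/mol above the separated molecules, in free energy (low modes after Grimme, 1 atm) at ωB97M-V/def2-TZVP//B3LYP-D3(BJ)/def2-SVP in the gas phase. What of the standard state? The harmonic treatment now gives a barrier that comes to 28.2 kcal/mol above the separated molecules, in free energy (harmonic, 1 M) at ωB97M-V/def2-TZVP//B3LYP-D3(BJ)/def2-SVP in the gas phase. The low-mode treatment gives a barrier that comes to 28.7 kcal/mol above the separated molecules, in free energy (low modes after Grimme, 1 M) at ωB97M-V/def2-TZVP//B3LYP-D3(BJ)/def2-SVP in the gas phase.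

How much rests on the level of theory? With the geometries kept, the barrier in electronic energy above the separated molecules in the gas phase, always with the saddle point and the minima on both sides as optimised at B3LYP-D3(BJ)/def2-SVP, comes to 9.9 kcal/mol at B3LYP-D3(BJ)/def2-SVP, 21.0 kcal/mol at B3LYP/6-31G(d), 17.0 kcal/mol at B3LYP-D3(BJ)/def2-TZVP, 14.2 kcal/mol at M06-2X/6-311+G(d,p) and 15.5 kcal/mol at ωB97M-V/def2-TZVP. Each change can be taken on its own. To begin with, in electronic energy in the gas phase, the change from B3LYP-D3(BJ)/def2-SVP to B3LYP/6-31G(d)//B3LYP-D3(BJ)/def2-SVP raises the barrier, counted from the separated molecules, by 11.1 kcal/mol. Next, in electronic energy in the gas phase, the change from B3LYP-D3(BJ)/def2-SVP to B3LYP-D3(BJ)/def2-TZVP//B3LYP-D3(BJ)/def2-SVP raises the barrier, counted from the separated molecules, by 7.1 kcal/mol. The third comparison is this one: in electronic energy in the gas phase, the change from B3LYP-D3(BJ)/def2-SVP to M06-2X/6-311+G(d,p)//B3LYP-D3(BJ)/def2-SVP raises the barrier, counted from the separated molecules, by 4.3 kcal/mol.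

A final question on the barrier concerns the surrounding medium. For the polar continuum, going from the gas phase to a conductor-like polarizable continuum model of acetonitrile at B3LYP-D3(BJ)/def2-SVP, in electronic energy, raises the barrier, counted from the separated molecules, by 2.0 kcal/mol, and going from the gas phase to the SMD (solvation model based on density) continuum model of acetonitrile at B3LYP-D3(BJ)/def2-SVP, in electronic energy, raises the barrier, counted from the separated molecules, by 2.0 kcal/mol. Likewise, going from the gas phase to a conductor-like polarizable continuum model of toluene at B3LYP-D3(BJ)/def2-SVP, in electronic energy, raises the barrier, counted from the separated molecules, by 1.3 kcal/mol, and going from the gas phase to the SMD (solvation model based on density) continuum model of toluene at B3LYP-D3(BJ)/def2-SVP, in electronic energy, raises the barrier, counted from the separated molecules, by 2.5 kcal/mol.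

Where does the step lead? The path ends with a reaction energy that comes to -31.5 kcal/mol between the minima at the two ends of the path, in electronic energy at ωB97M-V/def2-TZVP//B3LYP-D3(BJ)/def2-SVP in the gas phase. The step also shows a reaction energy that comes to -21.1 kcal/mol between the minima at the two ends of the path, in electronic energy at B3LYP-D3(BJ)/def2-SVP in the gas phase. The two sides have a reaction energy that comes to -38.3 kcal/mol between the separate, relaxed molecules of the two sides, in electronic energy at ωB97M-V/def2-TZVP//B3LYP-D3(BJ)/def2-SVP in the gas phase. The blind forecast of -30.0 kcal/mol for the reaction energy in electronic energy between the separate, relaxed molecules of the two sides at ωB97M-V/def2-TZVP//B3LYP-D3(BJ)/def2-SVP in the gas phase turned out 8.3 kcal/mol too high.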